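`CC(=O)/[CH:7]=[N+:1](\C)[CH2-:8].C[Se][CH:3]=[CH2:2]>>C[Se][C@H:3]1[CH2:8][N:1](C)[C@H:7](C(C)=O)[CH2:2]1`

`C=C/[CH:7]=[N+:1](\C)[CH2-:8].C[Se][CH:3]=[CH2:2]>>C=C[C@@H:7]1[N:1](C)[CH2:8][C@@H:3]([Se]C)[CH2:2]1`

One class holds both reactions shown: taken from left to right as drawn, either one is a 1,3-dipolar cycloaddition of an azomethine ylide to an alkene.

The single change between the two reactions is the group on C7: the acetyl member has an acetyl group there, the vinyl member a vinyl group. Each left-hand side holds two molecules. One is the azomethine ylide, built on C7, N1 and C8: C7 is doubly bonded to N1, N1 bears a methyl group and a positive charge, and C8 is a methylene end with a negative charge. The other is the alkene, with a methylseleno group on C3 and a bare methylene end at C2. Each right-hand side holds one molecule with a ring of five atoms: N1, C7, C2, C3 and C8. Two bonds are new in both members, C7-C2 and C8-C3. C2-C3 drops to a single bond. The carbon-nitrogen double bond at N1 is gone, and so are the charges on N1 and C8. The changed group sits directly on C7 on both sides of each reaction, so it stands on an atom whose bonds change. On the left, C7 is a carbon of the double bond to N1; on the right, it is the ring carbon between N1 and C2. The new bond C8-C3 lies across the ring from the group.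

A difference of 1.0 kcal/mol or less is too close to call; above that, the lower reaction energy is the more negative or less positive one; structures are not part of the comparison: reactants and products are those optimised at B3LYP-D3(BJ)/def2-SVP for both levels; only the level changes; the reaction energies stay electronic and in the gas phase; both reaction energies are defined alike: the difference between the separate, relaxed molecules of the two sides, with the left-hand side subtracted.

The reaction energies at B3LYP/def2-SVP are -44.4 kcal/mol (the acetyl member) and -52.6 kcal/mol (the vinyl member): the vinyl member is lower in reaction energy by 8.2 kcal/mol.

At B3LYP-D3(BJ)/def2-SVP, -52.3 kcal/mol is computed as the reaction energy of the acetyl member, -60.0 kcal/mol as that of the vinyl member: a difference of 7.7 kcal/mol, and the vinyl member lies lower.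

Subtracting the acetyl member's reaction energy from the vinyl member's gives the energy of a formal exchange: the vinyl member's reaction forwards, the acetyl member's backwards.

As the level changes, the acetyl member's reaction energy shifts by -7.9 kcal/mol, the vinyl member's by -7.4 kcal/mol: the difference goes from -8.2 kcal/mol to -7.7 kcal/mol, a change of 0.5 kcal/mol.

The count for this class covers 603 pairs built from 487 reactions: this change of level shifts a reaction energy by 7.7 kcal/mol and the difference within a pair by 0.8 kcal/mol, median sizes; in eight pairs out of ten the difference changes by at most 1.4 kcal/mol; ranking is possible at B3LYP/def2-SVP for 487 pairs: at B3LYP-D3(BJ)/def2-SVP the ranking comes out the same in 442, opposite in 2, too close to call in 43; the pairs counted for the class include this pair.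

On a further pair from this class, take the difference at B3LYP-D3(BJ)/def2-SVP to be its value at B3LYP/def2-SVP: within 1.4 kcal/mol of that value eight times out of ten; of the 487 ranked pairs the ranking survives in 442; for a single reaction energy the median shift is 7.7 kcal/mol: at least twice a difference's 0.8 kcal/mol; what is measured is the change of level, not the error of either level.

The rule, applied to this pair, misses by 0.5 kcal/mol, within the 1.4 kcal/mol allowed; the ranking is the same both times: the vinyl member lies lower at B3LYP/def2-SVP and at B3LYP-D3(BJ)/def2-SVP.

How often such an estimate holds was counted on some computed cases of the class; for further cases it may hold less often.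

On the same geometries the more reliable ωB97M-V/def2-TZVP gives reaction energies of -60.2 kcal/mol for the acetyl member and -69.4 kcal/mol for the vinyl member.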